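Which bonds have to be made and which broken, named by their atom labels, in the step `CO/[C:3](=[N:6]\C)[N-:4][N+:8]#[C:7]c1cccc([N+](=O)[O-])c1>>CO[c:3]1[n:6](C)[c:7](-c2cccc([N+](=O)[O-])c2)[n:8][n:4]1`?

The step drawn here, read from left to right, is a ring closure of an N-imidoyl nitrile imine to a 4H-1,2,4-triazole.

The one bond to be made is C7-N6, and no bond between two atoms has to be broken. The reactant is an open chain that runs from N6 through C3, N4 and N8 to C7. N6 carries a methyl group and is doubly bonded to C3. C3 also carries a methoxy group and is singly bonded to N4. N4 bears a formal negative charge and is singly joined to N8, which bears a formal positive charge. N8 is triply bonded to C7, and C7 carries a phenyl ring with a nitro group in the meta position.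

The product is the triazole, and its new ring has five members, two carbons and three nitrogens. The new bond C7-N6 closes this ring, so N6 stands between C3 and C7, while N4 and N8 are neighbours on the opposite side. The formal charges on N4 and N8 are gone in the product. Written with localised bonds, the ring of the product has two double bonds, N4-C3 and C7-N8. In that drawing N4-C3 rises to a double bond and C3-N6 drops to a single bond. C7-N8, a triple bond in the reactant, is a double bond in the product.

One set of geometries, optimised at B3LYP-D3(BJ)/def2-SVP, serves both levels; the energies are electronic, in the gas phase; reaction energies are differences between the reactant and the product, each at its lowest located minimum.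

This step's reaction energy is -53.1 kcal/mol at B3LYP-D3(BJ)/def2-SVP and -51.0 kcal/mol at B3LYP-D3(BJ)/def2-TZVP; the shift is +2.1 kcal/mol.

For this class (65 counted steps), the shift has a median of +1.7 kcal/mol, eight of ten from +1.0 kcal/mol to +2.2 kcal/mol; among those counted, this step lies inside that span.

For a further step in this class, its reaction energy at B3LYP-D3(BJ)/def2-SVP plus 1.7 kcal/mol stands for the one at B3LYP-D3(BJ)/def2-TZVP, usually to within 0.7 kcal/mol (how far that span reaches from its median); such a margin covers the move from one level to the other and says nothing of the error left at the second.

On this step: -53.1 kcal/mol plus 1.7 kcal/mol gives -51.4 kcal/mol; the calculation at B3LYP-D3(BJ)/def2-TZVP has -51.0 kcal/mol, a gap of 0.4 kcal/mol, inside the margin; taken over unchanged, the value at B3LYP-D3(BJ)/def2-SVP would lie 2.1 kcal/mol from the one at B3LYP-D3(BJ)/def2-TZVP.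

How often such an estimate holds was counted on some computed cases of the class; for further cases it may hold less often.

B3LYP-D3(BJ)/def2-TZVP puts this step's reaction energy too high: on the same geometries ωB97M-V/def2-TZVP gives -60.6 kcal/mol.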